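I start from the drawing: `CC[C:1]#[N+:9][CH2-:6].C[C:2]#[C:8]c1ccccc1Cl>>CC[C:1]1=[N:9][CH2:6][C:8](c2ccccc2Cl)=[C:2]1C`. C1 carries an ethyl group and is bonded to N9. N9 has the positive formal charge and is bonded to the methylene end C6, which has the negative one. On the other molecule, C2 carries a methyl group. C8 carries the chlorophenyl ring, with the chlorine ortho to the alkyne. C1-C2 forms. C6-C8 forms. The product has a five-membered ring with one nitrogen in it.

As drawn, from left to right, this step is a 1,3-dipolar cycloaddition of a nitrile ylide to an alkyne.

How high is the climb, and how far down does the step lead? I take the reasoning from the structures alone first. The forecaster reasoned that a nitrile ylide is a very high-energy dipole. The forecaster argued that a small gap between its filled frontier orbital and the empty orbital of the alkyne would make the intrinsic barrier low. Substituents on both alkyne carbons and the ethyl group on C1 should work against speed. Conjugation of the aryl ring with the triple bond should do the same. The forecaster judged that bending the linear dipole would cost a moderate amount. The forecaster expected a negative reaction energy because two pi bonds would give way to two sigma bonds and the charge-separated dipole would become neutral bonding. Loss of the conjugation between alkyne and aryl ring should trim that gain slightly.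

Now I need a number, and I fix the terms first: unless something else is named, an energy here is an electronic energy at ωB97M-V/def2-TZVP on geometries from B3LYP-D3(BJ)/def2-SVP in the gas phase and a barrier is counted from the separated molecules. The calculation gives a barrier of 7.8 kcal/mol in electronic energy above the separated molecules at ωB97M-V/def2-TZVP//B3LYP-D3(BJ)/def2-SVP in the gas phase. On the height of the saddle point, the blind forecast of 9.0 kcal/mol for the barrier in electronic energy above the separated molecules at ωB97M-V/def2-TZVP//B3LYP-D3(BJ)/def2-SVP in the gas phase proved 1.2 kcal/mol too high, which counts as a hit.

I go through the kinds of energy in turn. Zero-point energy comes first, and I read a barrier of 8.7 kcal/mol in electronic energy with zero-point energy above the separated molecules at ωB97M-V/def2-TZVP//B3LYP-D3(BJ)/def2-SVP in the gas phase. Next I take a barrier of 8.4 kcal/mol in enthalpy above the separated molecules at ωB97M-V/def2-TZVP//B3LYP-D3(BJ)/def2-SVP in the gas phase.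

The free energy of activation is the difference in Gibbs free energy between the saddle point and the separated molecules, with enthalpy and entropy both counted at a chosen temperature and standard state.

Here I arrive at a barrier of 21.6 kcal/mol in free energy (harmonic, 1 atm) above the separated molecules at ωB97M-V/def2-TZVP//B3LYP-D3(BJ)/def2-SVP in the gas phase. The barrier, counted from the separated molecules, rises by 13.8 kcal/mol when free energy (harmonic, 1 atm) takes the place of electronic energy at B3LYP-D3(BJ)/def2-SVP in the gas phase. Treating the low modes apart, I get a barrier of 22.3 kcal/mol in free energy (low modes after Grimme, 1 atm) above the separated molecules at ωB97M-V/def2-TZVP//B3LYP-D3(BJ)/def2-SVP in the gas phase. I move the standard state and note a barrier of 19.7 kcal/mol in free energy (harmonic, 1 M) above the separated molecules at ωB97M-V/def2-TZVP//B3LYP-D3(BJ)/def2-SVP in the gas phase. With both treatments in place I note a barrier of 20.4 kcal/mol in free energy (low modes after Grimme, 1 M) above the separated molecules at ωB97M-V/def2-TZVP//B3LYP-D3(BJ)/def2-SVP in the gas phase.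

Now the end of the step. I find a reaction energy that comes to -84.7 kcal/mol in electronic energy between the minima at the two ends of the path at B3LYP-D3(BJ)/def2-SVP in the gas phase. I then find a reaction energy that comes to -90.8 kcal/mol in electronic energy between the minima at the two ends of the path at ωB97M-V/def2-TZVP//B3LYP-D3(BJ)/def2-SVP in the gas phase. I finish with a reaction energy that comes to -94.8 kcal/mol in electronic energy between the separate, relaxed molecules of the two sides at ωB97M-V/def2-TZVP//B3LYP-D3(BJ)/def2-SVP in the gas phase. The blind forecast of -68.0 kcal/mol for the reaction energy in electronic energy between the separate, relaxed molecules of the two sides at ωB97M-V/def2-TZVP//B3LYP-D3(BJ)/def2-SVP in the gas phase proved 26.8 kcal/mol too high.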